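The drawing `C[N+:2](=[CH2:5])[N-:1]C(=O)C(F)(F)F.C[C:3]#[C:6]C(F)(F)F>>C[N:2]1[CH2:5][C:6](C(F)(F)F)=[C:3](C)[N:1]1C(=O)C(F)(F)F` places a distinct set of groups on or next to each reacting atom. On the left, `[CH2:5]=[N+:2](C)[N-:1]C(=O)C(F)(F)F` has a methyl group on N2 and a trifluoroacetyl group on N1, and C5 is a methylene end joined to N2 by a double bond. As drawn, N2 carries a formal positive charge and N1 a formal negative charge. In `C[C:3]#[C:6]C(F)(F)F`, a triple bond joins C3 and C6; C3 bears a methyl group and C6 a trifluoromethyl group.

As drawn, from left to right, this step is a 1,3-dipolar cycloaddition of an azomethine imine to an alkyne.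

Two bonds form, C5-C6 and N1-C3, and they close a five-membered ring of N1, N2, C5, C6 and C3 in `C[C:3]1=[C:6](C(F)(F)F)[CH2:5][N:2](C)[N:1]1C(=O)C(F)(F)F`. C5-N2 drops to a single bond, and C6-C3 stands as a double bond in the ring as drawn.

The saddle point and the minima on both sides were optimised at B3LYP-D3(BJ)/def2-SVP in the gas phase. Every other level here is a single point on those geometries. How high is the barrier at the geometry's own level, and what is the reaction energy? And how far do these numbers differ at the other levels?

Unless something else is named, an energy here is an electronic energy at B3LYP-D3(BJ)/def2-SVP in the gas phase and a barrier is counted from the separated molecules. For this step the calculation gives a barrier of 6.1 kcal/mol above the separated molecules, in electronic energy at B3LYP-D3(BJ)/def2-SVP in the gas phase. The step as a whole carries a reaction energy that comes to -64.6 kcal/mol between the separate, relaxed molecules of the two sides, in electronic energy at B3LYP-D3(BJ)/def2-SVP in the gas phase.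

Among the other levels, B3LYP/def2-SVP shares its basis set with the geometry's own level. The single point there yields a barrier of 15.3 kcal/mol above the separated molecules, in electronic energy at B3LYP/def2-SVP//B3LYP-D3(BJ)/def2-SVP in the gas phase. Going from B3LYP-D3(BJ)/def2-SVP to B3LYP/def2-SVP//B3LYP-D3(BJ)/def2-SVP, in electronic energy in the gas phase, raises the barrier, counted from the separated molecules, by 9.2 kcal/mol. For the whole step, the same single point has a reaction energy that comes to -55.2 kcal/mol between the separate, relaxed molecules of the two sides, in electronic energy at B3LYP/def2-SVP//B3LYP-D3(BJ)/def2-SVP in the gas phase.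

The next name on the way is B3LYP-D3(BJ)/def2-TZVP, where the basis set is what differs from the geometry's own level. This single point yields a barrier of 10.9 kcal/mol above the separated molecules, in electronic energy at B3LYP-D3(BJ)/def2-TZVP//B3LYP-D3(BJ)/def2-SVP in the gas phase. Going from B3LYP-D3(BJ)/def2-SVP to B3LYP-D3(BJ)/def2-TZVP//B3LYP-D3(BJ)/def2-SVP, in electronic energy in the gas phase, raises the barrier, counted from the separated molecules, by 4.8 kcal/mol. The two sides of the step are then separated by a reaction energy that comes to -54.0 kcal/mol between the separate, relaxed molecules of the two sides, in electronic energy at B3LYP-D3(BJ)/def2-TZVP//B3LYP-D3(BJ)/def2-SVP in the gas phase.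

Finally, M06-2X/def2-TZVP keeps that basis set and brings in a second functional by name. The calculation there arrives at a barrier of 13.0 kcal/mol above the separated molecules, in electronic energy at M06-2X/def2-TZVP//B3LYP-D3(BJ)/def2-SVP in the gas phase. For the whole step it has a reaction energy that comes to -59.0 kcal/mol between the separate, relaxed molecules of the two sides, in electronic energy at M06-2X/def2-TZVP//B3LYP-D3(BJ)/def2-SVP in the gas phase. Going from B3LYP-D3(BJ)/def2-SVP to M06-2X/def2-TZVP//B3LYP-D3(BJ)/def2-SVP, in electronic energy in the gas phase, raises the barrier, counted from the separated molecules, by 6.9 kcal/mol.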